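`C[C:4](=[S:9])[O:2][c:8]1cccc(-c2cc(F)cc(F)c2)c1`

The bonds to be made and broken, C8-S9 and C8-O2, are marked by their labels in `C[C:4](=[S:9])[O:2][c:8]1cccc(-c2cc(F)cc(F)c2)c1>>C[C:4]([S:9][c:8]1cccc(-c2cc(F)cc(F)c2)c1)=[O:2]`. As drawn, from left to right, this step is a 1,3 shift of an aryl group from oxygen to sulfur in O-aryl thiono compounds.

Start with the left-hand side. The molecule there is a thiono ester of acetic acid: C4 carries a methyl group, a double bond to S9 and a single bond to O2. O2 is the ester oxygen, and its second bond goes to C8, a carbon of a benzene ring. C8 has two ring neighbours, each bearing hydrogen. That ring has one other substituent, a second benzene ring, attached at the position meta to C8. The second ring carries two fluorine atoms, each meta to the bond between the rings, with one ring carbon bearing hydrogen between them.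

The right-hand side is a thioester. C4 is now the carbonyl carbon, O2 is its carbonyl oxygen, and S9 is the sulfur joined to it. New on the product side is C8-S9, a bond from sulfur to the ring carbon. Gone is C8-O2, the bond from oxygen to that same ring carbon. C8 passes from O2 to S9. In the same drawing, C4-S9 drops to a single bond and O2-C4 rises to a double bond. On the left, S9 has one partner, C4, and O2 has two, C4 and C8. On the right, S9 has two partners, C4 and C8, and O2 has one, C4.

One set of geometries, optimised at B3LYP-D3(BJ)/def2-SVP, serves both levels; each reaction energy is taken between the reactant and the product, each at its lowest located minimum; all energies are electronic energies in the gas phase. From B3LYP-D3(BJ)/def2-SVP to B3LYP-D3(BJ)/def2-TZVP this step's reaction energy goes from -11.3 kcal/mol to -13.7 kcal/mol, a shift of -2.4 kcal/mol. Within the class, over 253 counted steps, the median shift is -2.4 kcal/mol and eight of ten fall between -2.9 kcal/mol and -2.2 kcal/mol; this step is among those counted and lies inside that span. Given a further step of the class, the estimate of the reaction energy at B3LYP-D3(BJ)/def2-TZVP is the value at B3LYP-D3(BJ)/def2-SVP less 2.4 kcal/mol, allowing 0.5 kcal/mol, that span's farthest reach from its median; it is the shift's spread that the margin measures: how near either level comes to the true value is another matter. On this step -11.3 kcal/mol less 2.4 kcal/mol gives -13.7 kcal/mol, which is the value computed at B3LYP-D3(BJ)/def2-TZVP to the tenth; the rule aside, 2.4 kcal/mol separates the value at B3LYP-D3(BJ)/def2-SVP from the value at B3LYP-D3(BJ)/def2-TZVP.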